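The forecaster could see two drawn structures, the list of bonds that change and the name of the method. It could see no energy, no distance and no picture of the saddle point. The starting material is `C=CO/C=C/ON`, written with labels as `C=[CH:5][O:4]/[CH:6]=[CH:8]/ON`. The product is `C=CC(C=O)ON`, an aldehyde.

What happens can be read off the drawings. O4 carries a vinyl group through C5. On its other side O4 is bonded to C6, which is doubly bonded to C8, and C8 carries the aminooxy group. In the product the vinyl group sits on C8. The new bond is C8-C5, and C5-O4 breaks. C6-O4 rises to a double bond, and C8-C6 drops to a single bond. The reacting atoms are C5, O4, C6 and C8, a ring of four atoms at the transition state.

The forecaster reasoned that a four-atom ring is an uncomfortable way to hand a carbon from oxygen to carbon. It expected poor overlap at the migrating C5, and it expected a costly climb on that ground. The forecaster mistakenly thought the group on C8 would push electron density onto that carbon and make it a willing partner for C5, though such a π donor in fact enriches the far carbon, C6. It pictured O4 pulling density the other way as the carbonyl group develops. The forecaster argued that this supposed polarisation should take something off the cost, and that the vinyl group could spread any partial charge over its double bond. Weighing the two sides, the forecaster would settle on one figure for the barrier.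

For the geometry, the forecaster pictured a bridging carbon with the old bond to O4 stretched and the new bond to C8 still long. It expected C5 to be about equally bonded to both ends. From that even sharing the forecaster concluded that the saddle point should lie in the middle of the path.

Now to what the calculation finds, geometry to begin with. The bond to be given up starts from a C5-O4 distance of 1.36 Å at the reactant end of the path. In the optimised saddle point there is a C5-O4 distance of 1.74 Å at the transition state. On this bond, the forecast of 1.95 Å for C5-O4 was 0.21 Å too long. The bond to be made shows a C8-C5 distance of 2.04 Å, on its way to a C8-C5 distance of 1.50 Å at the product end of the path. The blind forecast of 2.15 Å for C8-C5 at the transition state was 0.11 Å too long, which counts as a hit.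

How far each bond has come is a matter of bond orders, and a word on definitions is needed here: the bond orders are of Wiberg's kind, in the IAO basis and the charges are IAO charges, at B3LYP-D3(BJ)/def2-SVP. The migrating carbon has C5-O4 with a bond order of 0.55 at the transition state and C8-C5 with a bond order of 0.46. Measured against the whole change, C5-O4 has made 47% of its change in bond order, and C8-C5 has made 46% of its change in bond order. The two bonds that only change their order stand at C6-O4 with a bond order of 1.49 and C8-C6 with a bond order of 1.26. The computed path also gives a synchronicity of 0.98 at the transition state, and the path has a single stage. As for where the saddle point lies, the blind forecast that the transition state would be central holds: the saddle point is central.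

The energies remain. The convention is this: unless something else is named, an energy here is an electronic energy at M06-2X/def2-TZVP on geometries from B3LYP-D3(BJ)/def2-SVP in the gas phase, and a barrier is counted from the minimum at the reactant end of the path. From end to end the rearrangement has a -13.6 kcal/mol reaction energy in electronic energy between the minima at the two ends of the path at M06-2X/def2-TZVP//B3LYP-D3(BJ)/def2-SVP in the gas phase. The climb was evaluated with three functionals: on the geometries optimised at B3LYP-D3(BJ)/def2-SVP, the saddle point's and those of the minima on both sides, the barrier in electronic energy above the minimum at the reactant end of the path in the gas phase comes to 68.3 kcal/mol at B3LYP-D3(BJ)/def2-SVP, 68.6 kcal/mol at ωB97M-V/def2-TZVP and 72.3 kcal/mol at M06-2X/def2-TZVP. Against the last of these figures, the blind forecast of 46.0 kcal/mol for the barrier in electronic energy above the minimum at the reactant end of the path at M06-2X/def2-TZVP//B3LYP-D3(BJ)/def2-SVP in the gas phase was 26.3 kcal/mol too low.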